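`C[CH2:9][OH:4].FC(F)(F)[C:8](C1OCCO1)=[O:7]`

Two molecules stand on the left of the arrow. In one, the carbon C9 carries a methyl group, the oxygen O4 and the hydrogen H9, and O4 carries the hydrogen H4. In the other, the carbonyl carbon C8 is double-bonded to O7 and carries a trifluoromethyl group and a ring carbon. That ring has five members, two of them oxygens. The reaction as drawn is `C[CH2:9][OH:4].FC(F)(F)[C:8](C1OCCO1)=[O:7]>>C[CH:9]=[O:4].FC(F)(F)[C@H:8](C1OCCO1)[OH:7]`.

What has to change between the two sides? H9 leaves C9 and ends on C8, and H4 leaves O4 and ends on O7. So H9-C9 and O4-H4 break, while H9-C8 and H4-O7 form. C9-O4 rises to a double bond, and C8-O7 drops to a single bond. No other atom changes its partners in the drawing, and the two molecules on the right carry the two hydrogens on their new sites.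

The step drawn here, read from left to right, is an uncatalysed transfer of two hydrogens from an alcohol to a carbonyl group.

At which level was the saddle point of this step located? The saddle point and the minima on both sides were optimised at B3LYP-D3(BJ)/def2-SVP. Every other level named below is a single point on those geometries.

What, then, does each change of level do to the barrier of this one saddle point, and by how much? What follows is electronic energy at B3LYP-D3(BJ)/def2-SVP in the gas phase, with each barrier counted from the separated molecules, wherever nothing else is named. With the basis set held, in electronic energy in the gas phase, the change from B3LYP-D3(BJ)/def2-SVP to ωB97X-D/def2-SVP//B3LYP-D3(BJ)/def2-SVP raises the barrier, counted from the separated molecules, by 3.8 kcal/mol. With that same change of functional and the basis set exchanged as well, in electronic energy in the gas phase, the change from B3LYP-D3(BJ)/def2-SVP to ωB97X-D/6-311+G(d,p)//B3LYP-D3(BJ)/def2-SVP raises the barrier, counted from the separated molecules, by 9.2 kcal/mol. With functional and basis set both exchanged, in electronic energy in the gas phase, the change from B3LYP-D3(BJ)/def2-SVP to PBE0-D3(BJ)/def2-TZVP//B3LYP-D3(BJ)/def2-SVP raises the barrier, counted from the separated molecules, by 4.0 kcal/mol.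

How high does the barrier stand at each of these levels? For the two hydrogens to pass between the molecules, the calculation asks for a barrier of 10.0 kcal/mol at B3LYP-D3(BJ)/def2-SVP in the gas phase, in electronic energy, above the separated molecules. The next single point carries a barrier of 13.8 kcal/mol at ωB97X-D/def2-SVP//B3LYP-D3(BJ)/def2-SVP in the gas phase, in electronic energy, above the separated molecules. After it comes a barrier of 19.2 kcal/mol at ωB97X-D/6-311+G(d,p)//B3LYP-D3(BJ)/def2-SVP in the gas phase, in electronic energy, above the separated molecules. The remaining level assigns the step a barrier of 14.0 kcal/mol at PBE0-D3(BJ)/def2-TZVP//B3LYP-D3(BJ)/def2-SVP in the gas phase, in electronic energy, above the separated molecules.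

What lies between the two sides of the arrow, once both hydrogens have reached their new sites? The step has a -12.5 kcal/mol reaction energy at B3LYP-D3(BJ)/def2-SVP in the gas phase, in electronic energy, between the separate, relaxed molecules of the two sides. The same pair of sides carries a -12.8 kcal/mol reaction energy at ωB97X-D/def2-SVP//B3LYP-D3(BJ)/def2-SVP in the gas phase, in electronic energy, between the separate, relaxed molecules of the two sides. Next comes a -11.9 kcal/mol reaction energy at ωB97X-D/6-311+G(d,p)//B3LYP-D3(BJ)/def2-SVP in the gas phase, in electronic energy, between the separate, relaxed molecules of the two sides. The list closes with a -11.6 kcal/mol reaction energy at PBE0-D3(BJ)/def2-TZVP//B3LYP-D3(BJ)/def2-SVP in the gas phase, in electronic energy, between the separate, relaxed molecules of the two sides.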